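I start at the reactant end of the path, with the two partners as drawn. The reaction is `C[C:6](C)=[N+:8]=[N-:1].CC[C:5](C)=[S:9]>>CC[C@@:5]1(C)[N:1]=[N:8][C:6](C)(C)[S:9]1`.

The step drawn here, read from left to right, is a 1,3-dipolar cycloaddition of a diazo compound to a thiocarbonyl group.

I take the diazo partner, `C[C:6](C)=[N+:8]=[N-:1]`, and read it atom by atom. C6 carries two methyl groups and a double bond to N8. N8 has the formal plus charge. N1, at the end of the chain, has the formal minus charge. Now the thiocarbonyl partner, `CC[C:5](C)=[S:9]`. C5 carries a methyl group, an ethyl group and a double bond to S9.

Next the right-hand side. N1 is bonded to C5 and S9 is bonded to C6. I walk round: C5, N1, N8, C6, S9, and back to C5. That is a ring of five atoms. The product as drawn carries no formal charges. C5 now bears four different groups: methyl, ethyl, N1 and S9.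

So two bonds form: C6-S9 and N1-C5. Each partner brings two atoms to the new bonds: C6 and N1 from one, C5 and S9 from the other. C6-N8 drops to a single bond. S9-C5 drops to a single bond. That much I can read from the drawing, and I hold on to it.

Now I need a convention for energies and bond orders. The setting, unless another is named: electronic energy, B3LYP-D3(BJ)/def2-SVP, the gas phase, with a barrier measured from the complex of the two partners. Bond orders are Wiberg bond orders in the IAO basis.

Onto the path. The pairs to watch are C6 with S9 and N1 with C5. 3% of the way along the stretch of the path in which the bonds change, the electronic energy at B3LYP-D3(BJ)/def2-SVP in the gas phase lies 1.4 kcal/mol above the complex of the two partners; C6-S9 measures 2.86 Å (bond order 0.07), N1-C5 measures 2.62 Å (0.09).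

Where does the transition state lie? The transition state comes at 37% of the stretch of the path in which the bonds change.

How high does it stand? The calculation gives a barrier of 4.2 kcal/mol above the complex of the two partners, in electronic energy at B3LYP-D3(BJ)/def2-SVP in the gas phase. Recomputed, the same saddle point carries a barrier of 5.0 kcal/mol above the complex of the two partners, in electronic energy at ωB97M-V/def2-TZVP//B3LYP-D3(BJ)/def2-SVP in the gas phase.

Do C6-S9 and N1-C5 change together, or one after the other? Along the path C6-S9 and N1-C5 change together.

I look once more at C6-S9 and N1-C5. 97% of the way along the stretch of the path in which the bonds change, the electronic energy at B3LYP-D3(BJ)/def2-SVP in the gas phase lies 21.4 kcal/mol below the complex of the two partners; C6-S9 measures 2.00 Å (bond order 0.87), N1-C5 measures 1.55 Å (0.92). The path goes on beyond the point at 97% of that stretch: the energy there is still 5.1 kcal/mol above the minimum at the product end of the path. The calculation assigns the step a reaction energy of -26.5 kcal/mol between the minima at the two ends of the path, in electronic energy at B3LYP-D3(BJ)/def2-SVP in the gas phase. For steps of this kind the more reliable ωB97M-V/def2-TZVP puts the reaction energy about 8 kcal/mol lower than B3LYP-D3(BJ)/def2-SVP does, which would make it about -34 kcal/mol for this step.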